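`Fc1ccc([C:3]2=[C:10](F)[C:2](=[O:8])[C:4](=[O:7])[O:9]2)cc1>>[O+:7]#[C-:4].Fc1ccc([C:3](=[O:9])[C:10](F)=[C:2]=[O:8])cc1`

`F[C:10]1=[C:3](C2CC2)[O:9][C:4](=[O:7])[C:2]1=[O:8]>>[O+:7]#[C-:4].F[C:10]([C:3](C1CC1)=[O:9])=[C:2]=[O:8]`

Read from left to right, both reactions drawn here are of one class: each is a loss of carbon monoxide from a furan-2,3-dione to an alpha-oxoketene.

The two reactants differ at one position, C3, which carries a 4-fluorophenyl group in the 4-fluorophenyl member and a cyclopropyl group in the cyclopropyl member. Each reactant is a five-membered ring of O9, C4, C2, C10 and C3. C4 is a carbonyl carbon bonded to the ring oxygen O9 and double-bonded to O7; C2 is a ketone carbon double-bonded to O8; C10 bears a fluorine atom and is double-bonded to C3. Two bonds break in both reactions, O9-C4 and C4-C2, and none forms. These two breaks free C4 with its oxygen O7 from the ring, and C4-O7 appears as the triple bond of carbon monoxide, drawn with a formal negative charge on C4 and a formal positive charge on O7. The remaining atoms open into a chain. O9-C3 rises to a double bond, and C3 becomes a ketone carbon. C10-C3 drops to a single bond. C2-C10 rises to a double bond, and C2, still double-bonded to O8, becomes the central carbon of a ketene, with C10 and its fluorine at the far end. The varied group is bonded to C3, an atom at neither end of a breaking bond; C3 stands next to O9, one end of O9-C4, and is itself an end of O9-C3 and C10-C3. The organic product of each reaction is an alpha-oxoketene that carries its member's group on the ketone carbon C3.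

Every barrier below is an electronic energy in the gas phase; both members' barriers are counted from the reactant at its lowest located minimum; two barriers that lie 1.0 kcal/mol or less apart count as too close to call; no structure is optimised anew for either level: the geometries are those of B3LYP-D3(BJ)/def2-SVP. At M06-2X/def2-TZVP the barrier is 35.0 kcal/mol for the 4-fluorophenyl member and 31.4 kcal/mol for the cyclopropyl member; between the two lies a gap of 3.6 kcal/mol, the cyclopropyl member being the lower. The 4-fluorophenyl member comes to a barrier of 33.2 kcal/mol at ωB97M-V/def2-TZVP, the cyclopropyl member to one of 29.9 kcal/mol; between the two lies a gap of 3.3 kcal/mol, the cyclopropyl member being the lower. From M06-2X/def2-TZVP to ωB97M-V/def2-TZVP the 4-fluorophenyl member's barrier moves by -1.8 kcal/mol and the cyclopropyl member's by -1.5 kcal/mol; with its sign, as the cyclopropyl member's barrier less the 4-fluorophenyl member's, the gap reads -3.6 kcal/mol and then -3.3 kcal/mol: a move of 0.3 kcal/mol. Among 395 counted pairs that 288 reactions of the class form, a single barrier moves by a median of 1.2 kcal/mol, the gap of a pair by a median of 0.2 kcal/mol, signs left aside; eight of ten gaps stay within 0.6 kcal/mol; of the 229 pairs whose gap is called at M06-2X/def2-TZVP, the order at ωB97M-V/def2-TZVP is the same in 216, the reverse in none and too close to call in 13; the class's count takes in this pair too. Where a further pair of the class comes in, the gap at ωB97M-V/def2-TZVP is estimated as the gap at M06-2X/def2-TZVP, plus or minus 0.6 kcal/mol in eight cases of ten; a barrier by itself moves by 1.2 kcal/mol in the median, at least twice as far as a gap (0.2 kcal/mol); none of these numbers says how accurate either level is. Worked on this pair: a move of 0.3 kcal/mol, within the allowance of 0.6 kcal/mol; the cyclopropyl member has the lower barrier at M06-2X/def2-TZVP and at ωB97M-V/def2-TZVP alike: the order holds.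

How often such an estimate holds was counted on some computed cases of the class; for further cases it may hold less often.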